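`[CH2:2]=[N+:8]=[N-:6].O=[N+]([O-])c1ccc([C:5](c2ccccc2)=[S:3])cc1`

The bonds at issue are C2-S3, N6-C5, C2-N8 and S3-C5, each labelled in the step as drawn: `[CH2:2]=[N+:8]=[N-:6].O=[N+]([O-])c1ccc([C:5](c2ccccc2)=[S:3])cc1>>O=[N+]([O-])c1ccc([C@@:5]2(c3ccccc3)[N:6]=[N:8][CH2:2][S:3]2)cc1`. The step drawn here, read from left to right, is a 1,3-dipolar cycloaddition of a diazo compound to a thiocarbonyl group. The other way round in which these two partners could join is not computed here, so this calculation says nothing on which way round is preferred.

On the left stands diazomethane, `[CH2:2]=[N+:8]=[N-:6]`, a chain of three heavy atoms. Its carbon, C2, carries two hydrogens and is double-bonded to N8, which bears a formal positive charge; N8 is bonded to the terminal atom N6, which bears a formal negative charge. Beside it stands a diaryl thioketone, `O=[N+]([O-])c1ccc([C:5](=[S:3])c2ccccc2)cc1`, in which C5 is double-bonded to S3 and also carries a phenyl ring and a second phenyl ring with a nitro group para to C5. On the right stands a single molecule, `O=[N+]([O-])c1ccc([C@@:5]2(c3ccccc3)[N:6]=[N:8][CH2:2][S:3]2)cc1`, built on a five-membered ring of S3, C5, N6, N8 and C2.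

C2-S3 is a new bond, joining the methylene carbon to sulfur. N6-C5 is a new bond, joining the terminal nitrogen of the diazo unit to the thiocarbonyl carbon. C2-N8 drops to a single bond, and S3-C5 drops to a single bond. The formal charges on N8 and N6 are gone in the product, where the two ring nitrogens are joined by a double bond. S3, a terminal atom in the thioketone, is now bonded to two carbons. C5 now carries four different groups, and the product is drawn with one configuration at this stereocentre.

A reaction energy is the difference between the separate, relaxed molecules of the two sides; the comparison is of electronic energies in the gas phase; the geometries come from B3LYP-D3(BJ)/def2-SVP and stay the same at both levels. For this step the calculation gives a reaction energy of -23.7 kcal/mol at B3LYP-D3(BJ)/def2-SVP and of -21.1 kcal/mol at B3LYP-D3(BJ)/def2-TZVP; the shift is +2.6 kcal/mol. Among the 71 steps counted for this class, shifts run from +2.7 kcal/mol to +4.6 kcal/mol in eight cases of ten, with a median of +3.5 kcal/mol; not among those counted, this step lies under that span. As to a further step of the class, the estimate of the reaction energy at B3LYP-D3(BJ)/def2-TZVP is the value at B3LYP-D3(BJ)/def2-SVP plus 3.5 kcal/mol, allowing 1.1 kcal/mol, as far as that span reaches from the median; the margin is on the shift between the two levels alone, not on how accurate either level is. On this step: -23.7 kcal/mol plus 3.5 kcal/mol gives -20.2 kcal/mol; at B3LYP-D3(BJ)/def2-TZVP the calculation gives -21.1 kcal/mol, a gap of 0.9 kcal/mol, inside the margin; since the margin is the span's longer side, a step beyond the end nearer the median can still lie inside it. With the geometries unchanged, a better level, ωB97M-V/def2-TZVP, gives this step a reaction energy of -31.2 kcal/mol.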